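`C[S@:3](=[O:1])[S:7][CH2:6]c1ccoc1`

Three bonds are on trial here: H6-O1 forms, H6-C6 breaks, and S7-S3 breaks. Take nothing on trust and start from the drawing: `C[S@:3](=[O:1])[S:7][CH2:6]c1ccoc1>>C[S:3][OH:1].c1cc([CH:6]=[S:7])co1`. As drawn, from left to right, this step is a syn elimination of a thiosulfinate over five centres, giving a thiocarbonyl compound and a sulfenic acid.

Read the reactant atom by atom. S3 carries a methyl group, O1 and S7. S7 is joined to C6, and C6 bears H6 and a furan ring. On the product side O1 holds the former H6, and S3 keeps its methyl group and O1 in one molecule; C6 and S7 leave in the other, with the ring still on C6. In the drawing S3-O1 drops to a single bond and C6-S7 rises to a double bond. The reacting atoms O1, S3, S7, C6 and H6 form a ring of five atoms at the transition state.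

Before any number is admitted, its terms go on the table. Unless something else is named, barriers are counted from the minimum at the reactant end of the path and given in electronic energy, in the gas phase, at B3LYP-D3(BJ)/def2-SVP. Bond orders are Wiberg bond orders in the IAO basis and charges are IAO charges.

Where on the way does the saddle point actually lie? 36% of the stretch of the path in which the bonds change lies before the transition state. And how far have the three bonds moved by then? At the transition state the three forming and breaking bonds stand, on average, at 49% of their change in bond order; under 40% counts as early and over 60% as late, so it is central; the per cent of the stretch measures something else, the place on the way.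

What do H6-O1, H6-C6 and S7-S3 look like at that saddle point, in length and in bond order? At 36% of the stretch of the path in which the bonds change, the electronic energy at B3LYP-D3(BJ)/def2-SVP in the gas phase is 14.1 kcal/mol above the minimum at the reactant end of the path, with H6-O1 at 1.24 Å (bond order 0.44), H6-C6 at 1.37 Å (0.44), S7-S3 at 2.56 Å (0.44). What is the climb worth, then, and does a single figure suffice? The calculation gives a barrier of 14.1 kcal/mol above the minimum at the reactant end of the path, in electronic energy at B3LYP-D3(BJ)/def2-SVP in the gas phase. Beside it stands a barrier of 25.8 kcal/mol above the minimum at the reactant end of the path, in electronic energy at ωB97M-V/def2-TZVP//B3LYP-D3(BJ)/def2-SVP in the gas phase.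

Now the hydrogen. Does H6 let go of C6 and only then reach O1, or do H6-C6 and H6-O1 move as a pair? Along the path H6-C6 and H6-O1 change together. And at the saddle point, is either of the two ahead? At the transition state, H6-C6 and H6-O1 are about equally far along. What of S7-S3, the bond between the two sulfur atoms: does it wait its turn? Along the path H6-C6 and S7-S3 change together. Along the path the bonds change in one stage.

One more check on the same atoms: what remains of H6-C6 and S7-S3 further along, and what has H6-O1 become? At 99% of the stretch of the path in which the bonds change, the electronic energy at B3LYP-D3(BJ)/def2-SVP in the gas phase is 3.5 kcal/mol above the minimum at the reactant end of the path, with H6-O1 at 0.98 Å (bond order 0.81), H6-C6 at 2.08 Å (0.05), S7-S3 at 3.01 Å (0.11). For the step as a whole the account closes with a reaction energy of 3.1 kcal/mol between the minima at the two ends of the path, in electronic energy at B3LYP-D3(BJ)/def2-SVP in the gas phase. A basis as small as def2-SVP describes oxidised sulfur poorly. This step's reaction energy is better taken from ωB97M-V/def2-TZVP, which on the same geometries gives +13.8 kcal/mol.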